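`[H]/N=[CH:6]/[N:9](C)/[C:8](N)=[N:3]/[H]`

Notes to self on the amidine shift. The ring in which the bonds change has four atoms at the saddle point: C6, N9, C8 and N3. Start from the reactant `[H]/N=[CH:6]/[N:9](C)/[C:8](N)=[N:3]/[H]`. C6 is the formimidoyl carbon, and it hangs on N9, the nitrogen that also carries the methyl group. N9 is bonded to C8, C8 bears an amino group and is drawn with a double bond to N3, and N3 carries one hydrogen. In the product `[H]/N=[CH:6]/[NH:3]/[C:8](N)=[N:9]/C` the same C6 sits on N3.

Reading the change off the two drawings: C6-N3 forms and N9-C6 breaks. Within the same step N9-C8 rises to a double bond and C8-N3 drops to a single bond. The whole formimidoyl group thus moves from one nitrogen of the C8 unit to the other, while the methyl group stays on N9 and the hydrogen stays on N3. Nothing else in the molecule is touched.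

The saddle point and the two minima beside it were optimised at B3LYP-D3(BJ)/def2-SVP; the other two levels are single points on those structures. Questions to keep in mind: how high is the climb through such a four-atom ring? How does the number differ when the dispersion term is left off? What does the second, differently named level with its own basis set do to it?

Convention before any energy: what follows is electronic energy at B3LYP-D3(BJ)/def2-SVP in the gas phase wherever nothing else is named, with each barrier counted from the minimum at the reactant end of the path.

Shifts come before the absolute values, and I take the dispersion-free variant as the opening entry. Set against B3LYP-D3(BJ)/def2-SVP, B3LYP/def2-SVP//B3LYP-D3(BJ)/def2-SVP moves the barrier, counted from the minimum at the reactant end of the path, by 0.9 kcal/mol, which counts as about the same, both in electronic energy in the gas phase. Then comes the other level. Set against B3LYP-D3(BJ)/def2-SVP, ωB97M-V/def2-TZVP//B3LYP-D3(BJ)/def2-SVP lowers the barrier, counted from the minimum at the reactant end of the path, by 1.3 kcal/mol, both in electronic energy in the gas phase.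

Now the barriers themselves, in that order of levels. For this migration of C6, the barrier in electronic energy above the minimum at the reactant end of the path in the gas phase, always with the saddle point and the minima on both sides as optimised at B3LYP-D3(BJ)/def2-SVP, comes to 52.6 kcal/mol at B3LYP-D3(BJ)/def2-SVP, 51.8 kcal/mol at B3LYP/def2-SVP and 51.4 kcal/mol at ωB97M-V/def2-TZVP.

The reaction energies get their own paragraph, with the geometry's own level as the opening entry. Between the two minima the calculation finds a reaction energy of 0.8 kcal/mol in electronic energy between the minima at the two ends of the path at B3LYP-D3(BJ)/def2-SVP in the gas phase. The dispersion-free single points come to a reaction energy of -0.2 kcal/mol in electronic energy between the minima at the two ends of the path at B3LYP/def2-SVP//B3LYP-D3(BJ)/def2-SVP in the gas phase. The remaining level yields a reaction energy of 0.9 kcal/mol in electronic energy between the minima at the two ends of the path at ωB97M-V/def2-TZVP//B3LYP-D3(BJ)/def2-SVP in the gas phase.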